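Let us put the two reactants up side by side, `C#[C:7][CH:6](C)[NH:4][C:8](C)=O` and `C#[C:7][CH:6](C)[N:4](C)[C:8](C)=O`. Both carry an acetyl group on N4, attached through C8. On its other side N4 is joined to C6, and C6 bears a methyl group, a hydrogen and the ethynyl group, attached through C7. The one difference stands on N4: a hydrogen in one member, a methyl group in the other.

The step splits each molecule in two. C8-C7 forms, C7-C6 breaks, C8-N4 breaks, and C6-N4 rises to a double bond. What comes off is the imine, `[H]/[N:4]=[CH:6]\C` in one member and `C/[CH:6]=[N:4]\C` in the other, beside the ketone `C#[C:7][C:8](C)=O`. Four atoms make up the reacting ring at the transition state: N4, C6, C7 and C8. The group we vary sits on N4, a member of that ring.

The forecaster pictured the lone pair on N4 pushing toward C6 during the acyl transfer. It reasoned that positive charge would build on N4. It expected a methyl group to stabilise that charge better than a hydrogen would. It expected the imine with the methyl group to be the more stable product too, and it thought part of that stability should be felt at the transition state. It judged that conjugation in the reactant would trim part of the gain. The forecaster concluded that the methyl member would have the lower barrier, and it guessed a figure for the gap.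

Unless something else is named, an energy here is an electronic energy at ωB97M-V/def2-TZVP on geometries from B3LYP-D3(BJ)/def2-SVP in the gas phase, and a barrier is counted from the minimum at the reactant end of the path. The blind forecast that the methyl member would have the lower barrier holds: the barrier in electronic energy above the minimum at the reactant end of the path at ωB97M-V/def2-TZVP//B3LYP-D3(BJ)/def2-SVP in the gas phase for the hydrogen member, 82.5 kcal/mol, is higher than that for the methyl member, 79.4 kcal/mol. In the calculation, the barrier in electronic energy above the minimum at the reactant end of the path at ωB97M-V/def2-TZVP//B3LYP-D3(BJ)/def2-SVP in the gas phase of the methyl member lies 3.1 kcal/mol below that of the hydrogen member. On the width of that gap, the blind forecast of 2.0 kcal/mol for the gap by which the methyl member would lie below the other, both barriers taken in electronic energy above the minimum at the reactant end of the path at ωB97M-V/def2-TZVP//B3LYP-D3(BJ)/def2-SVP in the gas phase, came out 1.1 kcal/mol too small, which counts as a hit.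

Now we go to the transition state of each member. Bond orders are Wiberg bond orders in the IAO basis, at B3LYP-D3(BJ)/def2-SVP. We begin where the change was made, at N4, with the bond to the acetyl carbon: the share of its change in bond order that C8-N4 has made at the transition state of the hydrogen member, 32%, and the share of its change in bond order that N4-C8 has made at the transition state of the methyl member, 34%, are about the same. Then we walk round the ring to the bond that leaves C6: the share of its change in bond order that C7-C6 has made at the transition state of the hydrogen member, 89%, and the share of its change in bond order that C6-C7 has made at the transition state of the methyl member, 90%, are about the same. That leaves the new bond at the acetyl carbon, and here the share of its change in bond order that C8-C7 has made at the transition state of the hydrogen member, 28%, and that at the transition state of the methyl member, 27%, are about the same.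

Taking the hydrogen member on its own, C7-C6 is further along than C8-C7 at the transition state of the hydrogen member, and C7-C6 is further along than C8-N4 at the transition state of the hydrogen member. Turning to the methyl member, C6-C7 is further along than C8-C7 at the transition state of the methyl member, and C6-C7 is further along than N4-C8 at the transition state of the methyl member.

For the three bonds as a group, the mean share of their change in bond order that the three forming and breaking bonds have made at the transition state of the hydrogen member, 50%, and that at the transition state of the methyl member, 50%, are about the same. How evenly do they change? Here the synchronicity at the transition state of the hydrogen member, 0.60, and that at the transition state of the methyl member, 0.61, are about the same. As for the place of the saddle point on the path, the transition state is central in both members. Where the step ends is our next stop on the board, and the reaction energy in electronic energy between the minima at the two ends of the path at ωB97M-V/def2-TZVP//B3LYP-D3(BJ)/def2-SVP in the gas phase for the methyl member, 30.9 kcal/mol, is higher than that for the hydrogen member, 29.3 kcal/mol. At this level, and counted between those minima, the forecaster's guess that the methyl member would give the more stable product does not hold.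

One final pair of numbers goes up beside the barriers we began with. The hydrogen member has an 82.0 kcal/mol barrier in electronic energy above the minimum at the reactant end of the path at B3LYP-D3(BJ)/def2-SVP in the gas phase for the hydrogen member. The methyl member has a 79.1 kcal/mol barrier in electronic energy above the minimum at the reactant end of the path at B3LYP-D3(BJ)/def2-SVP in the gas phase for the methyl member.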